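In the nitrone `C=CC[N+:9](=[CH2:2])[O-:4]` the nitrogen N9 carries an allyl group, a methylene end C2 and an oxygen end O4. The alkyne partner is `[CH:8]#[C:5]C` in the methyl member and `[CH:8]#[C:5]OCC` in the ethoxy member. Its terminal carbon C8 bears a hydrogen, and its inner carbon C5 bears the group that varies. The new bonds are C2-C5 and O4-C8, which close a five-membered ring through N9 in the products `C=CC[N:9]1[CH2:2][C:5](C)=[CH:8][O:4]1` and `C=CC[N:9]1[CH2:2][C:5](OCC)=[CH:8][O:4]1`, and C2-N9 drops to a single bond while C5-C8 drops to a double bond. The one change sits directly on a reacting atom: C5 carries the methyl or the ethoxy group, and C2-C5 is a new bond at that same atom.

From the structures one would expect the oxygen of the ethoxy group to push lone-pair density into the triple bond. That push should raise the filled orbitals of the alkyne and narrow their gap to the empty orbital of the nitrone. The forecaster reasoned that orbital interaction at the transition state would be stronger for the ethoxy alkyne. A methyl group was thought to be only a weak donor with much less of this effect. The forecaster concluded that the ethoxy member should have the lower barrier, and it judged how wide the gap would be.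

Unless something else is named, an energy here is an electronic energy at ωB97M-V/def2-TZVP on geometries from B3LYP-D3(BJ)/def2-SVP in the gas phase, and a barrier is counted from the separated molecules. On the direction of the effect, the blind forecast that the ethoxy member would have the lower barrier holds: the barrier in electronic energy above the separated molecules at ωB97M-V/def2-TZVP//B3LYP-D3(BJ)/def2-SVP in the gas phase for the ethoxy member, 13.2 kcal/mol, is lower than that for the methyl member, 15.1 kcal/mol. The blind forecast of 3.0 kcal/mol for the gap by which the ethoxy member would lie below the other, both barriers taken in electronic energy above the separated molecules at ωB97M-V/def2-TZVP//B3LYP-D3(BJ)/def2-SVP in the gas phase, came out 1.1 kcal/mol too large, which counts as a hit. Taken as a plain difference, the barrier in electronic energy above the separated molecules at ωB97M-V/def2-TZVP//B3LYP-D3(BJ)/def2-SVP in the gas phase of the ethoxy member lies 1.9 kcal/mol below that of the methyl member. The functional of the geometries gives its own pair of barriers: the barrier in electronic energy above the separated molecules at B3LYP-D3(BJ)/def2-SVP in the gas phase for the methyl member, 10.3 kcal/mol, is higher than that for the ethoxy member, 8.4 kcal/mol.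

Next come the transition states themselves, where the reacting atoms form a ring of five atoms. Bond orders are Wiberg bond orders in the IAO basis and charges are IAO charges, at B3LYP-D3(BJ)/def2-SVP. The transition state is early in both members. The question starts at C5, the seat of the group, with the new bond C2-C5, and moves on to O4-C8 at the terminal carbon. For these two bonds and for the two end atoms of the dipole, the two members are about the same in the share of its change in bond order that C2-C5 has made, the share of its change in bond order that O4-C8 has made, the charge on C2 and the charge on O4, all at the transition state. Past the transition state, each step ends in its ring: the reaction energy in electronic energy between the separate, relaxed molecules of the two sides at ωB97M-V/def2-TZVP//B3LYP-D3(BJ)/def2-SVP in the gas phase for the ethoxy member, -55.5 kcal/mol, is lower than that for the methyl member, -48.8 kcal/mol.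

Back at the transition state, the two alkyne carbons come into view. At C5, which bears the group, the charge on C5 at the transition state of the methyl member, -0.08 e, is more negative than that at the transition state of the ethoxy member, 0.10 e. Across the triple bond, at the terminal carbon, the charge on C8 at the transition state of the ethoxy member, -0.29 e, is more negative than that at the transition state of the methyl member, -0.17 e.

Which charge at the transition state goes with the barrier in this pair?

In this pair the lower barrier in electronic energy above the separated molecules at ωB97M-V/def2-TZVP//B3LYP-D3(BJ)/def2-SVP in the gas phase goes with the more negative charge on C8 at the transition state.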